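`C[B:4](C)[C@@H:1]1[CH:2]=[CH:6][C:5](c2cccc(C#N)c2)=[CH:8]1`

The bond B4-C2 has to form and the bond B4-C1 has to break in the step `C[B:4](C)[C@@H:1]1[CH:2]=[CH:6][C:5](c2cccc(C#N)c2)=[CH:8]1>>C[B:4](C)[C@H:2]1[CH:1]=[CH:8][C:5](c2cccc(C#N)c2)=[CH:6]1`. The ring in the drawing has five members: C1, C2, C6, C5 and C8. On the left, C1 is the saturated ring carbon; it carries one hydrogen and the boron atom B4, which bears two methyl groups. C2 and C6 share one ring double bond, and C5 and C8 share the other. C5 also carries an aryl ring with a cyano group in the meta position, and this substituent stays on C5 on both sides. On the right, B4 is bonded to C2, and C2 is the saturated ring carbon. C1 and C2 are directly bonded, so B4 ends up on the neighbour of its starting carbon. C1-C8 rises to a double bond and C6-C5 rises to a double bond, while C2-C6 drops to a single bond and C5-C8 drops to a single bond. As drawn, from left to right, this step is a [1,5]-sigmatropic shift of a boryl group around a cyclopentadiene ring. The two sides of this step are mirror images of one molecule, which a drawing without stereo marks does not show: the step is degenerate.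

The saddle point and the minima on both sides were optimised at B3LYP-D3(BJ)/def2-SVP, in the gas phase; each other level named below is a single point on those geometries. What height does the step have at that level? How far does the number differ when the same geometries are passed to another level? And what separates the two sides in energy at each level? Barriers are counted from the reactant at its lowest located minimum; unless something else is named they are given in electronic energy, in the gas phase, at B3LYP-D3(BJ)/def2-SVP.

Five other levels stand beside the geometry's own, taken here one functional after another and one basis set after another. For the first of the five, set against B3LYP-D3(BJ)/def2-SVP, B3LYP-D3(BJ)/def2-TZVP//B3LYP-D3(BJ)/def2-SVP moves the barrier, counted from the reactant at its lowest located minimum, by 0.9 kcal/mol, which counts as about the same, both in electronic energy in the gas phase. For the second, set against B3LYP-D3(BJ)/def2-SVP, M06-2X/6-311+G(d,p)//B3LYP-D3(BJ)/def2-SVP lowers the barrier, counted from the reactant at its lowest located minimum, by 1.5 kcal/mol, both in electronic energy in the gas phase. For the third, set against B3LYP-D3(BJ)/def2-SVP, PBE0-D3(BJ)/def2-SVP//B3LYP-D3(BJ)/def2-SVP lowers the barrier, counted from the reactant at its lowest located minimum, by 2.7 kcal/mol, both in electronic energy in the gas phase. For the fourth, set against B3LYP-D3(BJ)/def2-SVP, PBE0-D3(BJ)/def2-TZVP//B3LYP-D3(BJ)/def2-SVP lowers the barrier, counted from the reactant at its lowest located minimum, by 2.0 kcal/mol, both in electronic energy in the gas phase. For the fifth, set against B3LYP-D3(BJ)/def2-SVP, ωB97X-D/def2-SVP//B3LYP-D3(BJ)/def2-SVP moves the barrier, counted from the reactant at its lowest located minimum, by 0.8 kcal/mol, which counts as about the same, both in electronic energy in the gas phase.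

For the barriers themselves, with the saddle point and the minima on both sides kept as optimised at B3LYP-D3(BJ)/def2-SVP, the barrier in electronic energy above the reactant at its lowest located minimum in the gas phase comes to 4.6 kcal/mol at B3LYP-D3(BJ)/def2-SVP, 5.5 kcal/mol at B3LYP-D3(BJ)/def2-TZVP, 3.1 kcal/mol at M06-2X/6-311+G(d,p), 1.9 kcal/mol at PBE0-D3(BJ)/def2-SVP, 2.6 kcal/mol at PBE0-D3(BJ)/def2-TZVP and 3.8 kcal/mol at ωB97X-D/def2-SVP.

Now the energies of the two sides of the step. The calculation arrives at a reaction energy in electronic energy between the separate, relaxed molecules of the two sides at B3LYP-D3(BJ)/def2-SVP in the gas phase that comes to 0.0 kcal/mol and a reaction energy in electronic energy between the separate, relaxed molecules of the two sides at B3LYP-D3(BJ)/def2-TZVP//B3LYP-D3(BJ)/def2-SVP in the gas phase that comes to 0.0 kcal/mol. Single points on the minima supply a reaction energy in electronic energy between the separate, relaxed molecules of the two sides at M06-2X/6-311+G(d,p)//B3LYP-D3(BJ)/def2-SVP in the gas phase that comes to 0.0 kcal/mol and a reaction energy in electronic energy between the separate, relaxed molecules of the two sides at PBE0-D3(BJ)/def2-SVP//B3LYP-D3(BJ)/def2-SVP in the gas phase that comes to 0.0 kcal/mol. The remaining two are a reaction energy in electronic energy between the separate, relaxed molecules of the two sides at PBE0-D3(BJ)/def2-TZVP//B3LYP-D3(BJ)/def2-SVP in the gas phase that comes to 0.0 kcal/mol and a reaction energy in electronic energy between the separate, relaxed molecules of the two sides at ωB97X-D/def2-SVP//B3LYP-D3(BJ)/def2-SVP in the gas phase that comes to 0.0 kcal/mol.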